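Start with what sits on the reacting carbons. The diene `[CH2:4]=[CH:2][C:3](=[CH2:8])F` carries a fluorine on C3, an inner carbon, and its two ends C4 and C8 are plain methylene groups. The partner `O=C1C=CC(=O)[C:5](Cl)=[CH:1]1` is a six-membered ring with two carbonyl groups; its reacting pair is C1, which bears a hydrogen, and C5, which bears the chlorine, and each of them stands next to a carbonyl carbon. Two bonds form, C4-C5 and C8-C1, giving `O=C1C=CC(=O)[C@@]2(Cl)CC=C(F)C[C@@H]12`. The reacting atoms make a ring of six at the saddle point, in the exo shape.

The forecaster reasoned that the two carbonyl groups make the ring's double bond eager for a diene. It thought that the fluorine would leave the diene about as reactive as its parent. The chlorine was expected to cost something, since C5 has to end up with four non-hydrogen neighbours. For the reaction energy the forecaster argued that trading two pi bonds for two sigma bonds should release a good deal of energy, and it expected the ring's lost conjugation to take some of that back.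

A convention before any energy: unless something else is named, an energy here is an electronic energy at ωB97M-V/def2-TZVP on geometries from B3LYP-D3(BJ)/def2-SVP in the gas phase, and a barrier is counted from the separated molecules. For this saddle point the calculation gives a barrier of 18.8 kcal/mol in electronic energy above the separated molecules at ωB97M-V/def2-TZVP//B3LYP-D3(BJ)/def2-SVP in the gas phase. The blind forecast of 17.0 kcal/mol for the barrier in electronic energy above the separated molecules at ωB97M-V/def2-TZVP//B3LYP-D3(BJ)/def2-SVP in the gas phase lies 1.8 kcal/mol under the calculated value and counts as a hit. On the energy of the whole step, the blind forecast of -30.0 kcal/mol for the reaction energy in electronic energy between the separate, relaxed molecules of the two sides at ωB97M-V/def2-TZVP//B3LYP-D3(BJ)/def2-SVP in the gas phase lies 15.1 kcal/mol over the calculated value.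

The same saddle point can be quoted in other kinds of energy. As the next kind, going from electronic energy to electronic energy with zero-point energy at B3LYP-D3(BJ)/def2-SVP in the gas phase raises the barrier, counted from the separated molecules, by 1.3 kcal/mol. After that, going from electronic energy to enthalpy at B3LYP-D3(BJ)/def2-SVP in the gas phase moves the barrier, counted from the separated molecules, by 0.7 kcal/mol, which counts as about the same. The harmonic free energy comes out as a barrier of 33.7 kcal/mol in free energy (harmonic, 1 atm) above the separated molecules at ωB97M-V/def2-TZVP//B3LYP-D3(BJ)/def2-SVP in the gas phase. The treatment after Grimme lets each vibration's entropy lie between that of a harmonic oscillator and that of a free rotor, closer to the rotor the softer the vibration, while zero-point energy and enthalpy stay harmonic. With it one finds a barrier of 34.2 kcal/mol in free energy (low modes after Grimme, 1 atm) above the separated molecules at ωB97M-V/def2-TZVP//B3LYP-D3(BJ)/def2-SVP in the gas phase. With the other standard state the result is a barrier of 32.3 kcal/mol in free energy (low modes after Grimme, 1 M) above the separated molecules at ωB97M-V/def2-TZVP//B3LYP-D3(BJ)/def2-SVP in the gas phase.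

Last, the level of theory: with the saddle point and the minima on both sides kept as optimised at B3LYP-D3(BJ)/def2-SVP, the barrier in electronic energy above the separated molecules in the gas phase comes to 12.4 kcal/mol at B3LYP-D3(BJ)/def2-SVP, 15.7 kcal/mol at M06-2X/6-311+G(d,p), 20.2 kcal/mol at ωB97X-D/def2-TZVP and 18.8 kcal/mol at ωB97M-V/def2-TZVP.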